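`C[C:3]#[N+:1][CH2-:9].CS[C:5]#[CH:4]>>CS[C:5]1=[CH:4][C:3](C)=[N:1][CH2:9]1`

`C[C:3]#[N+:1][CH2-:9].c1cncc([C:5]#[CH:4])c1>>C[C:3]1=[N:1][CH2:9][C:5](c2cccnc2)=[CH:4]1`

Read from left to right, both reactions drawn here are of one class: each is a 1,3-dipolar cycloaddition of a nitrile ylide to an alkyne.

The nitrile ylide is the same in the methylthio member and the 3-pyridyl member: a methyl group sits on C3, C3 is triply bonded to the positively charged N1, and N1 is bonded to the methylene carbon C9, which carries the negative charge as drawn. Its partner in each reaction is a terminal alkyne, with a hydrogen on C4 and a triple bond between C4 and C5. The drawn bond changes are shared as well. C3-C4 forms and C9-C5 forms, so the two ends of the ylide join the two alkyne carbons. C4-C5 drops to a double bond, and no bond breaks. The one group that is changed stands on C5, an atom that gains a bond. In the methylthio member, C5 carries a sulfur atom bearing a methyl group; in the 3-pyridyl member, C5 carries a pyridine ring, with one ring carbon between the point of attachment and the ring nitrogen. Each product is a neutral ring of five atoms, in the order N1, C3, C4, C5, C9, with an imine double bond at N1 and a methylene unit at C9.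

No lower barrier is named where the two lie within 1.0 kcal/mol; the zero of both barriers is the separated molecules; every barrier below is an electronic energy in the gas phase; one set of geometries, from B3LYP-D3(BJ)/def2-SVP, serves both levels.

The barriers at M06-2X/def2-TZVP are 4.9 kcal/mol for the methylthio member and 7.3 kcal/mol for the 3-pyridyl member; the gap is 2.4 kcal/mol, and the lower barrier is the methylthio member's.

At ωB97M-V/def2-TZVP the calculation gives 4.8 kcal/mol for the methylthio member and 7.4 kcal/mol for the 3-pyridyl member; the gap is 2.6 kcal/mol, and the lower barrier is the methylthio member's.

Between M06-2X/def2-TZVP and ωB97M-V/def2-TZVP the two barriers move by -0.1 kcal/mol (the methylthio member) and +0.1 kcal/mol (the 3-pyridyl member); with its sign, as the 3-pyridyl member's barrier less the methylthio member's, the gap reads +2.4 kcal/mol and then +2.6 kcal/mol: a move of 0.2 kcal/mol.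

Taking the counted pairs of the class together, 327 pairs of 302 reactions, a barrier's move has a median size of 0.4 kcal/mol, a gap's move one of 0.2 kcal/mol, and eight of ten gaps move by no more than 0.3 kcal/mol; taken over the 203 pairs whose gap is called at M06-2X/def2-TZVP: the same order at ωB97M-V/def2-TZVP in 195, the other order in none, too close to call in 8; the class's count takes in this pair too.

As for a further pair of this class, the gap at M06-2X/def2-TZVP stands for the gap at ωB97M-V/def2-TZVP, give or take 0.3 kcal/mol in eight cases of ten; the barriers themselves move at least twice as far: 0.4 kcal/mol in the median against 0.2 kcal/mol; the 0.3 kcal/mol comes from the spread of the gaps' moves and says nothing of the error of either level.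

Worked on this pair: a move of 0.2 kcal/mol, within the allowance of 0.3 kcal/mol; the methylthio member has the lower barrier at M06-2X/def2-TZVP and at ωB97M-V/def2-TZVP alike: the order holds.

How often such an estimate holds was counted on some computed cases of the class; for further cases it may hold less often.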